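I read the drawing first. In `COC(=O)[N:5]=[N+:1]=[N-:6].O=C[CH:7]=[CH2:2]>>COC(=O)[N:5]1[N:1]=[N:6][C@@H:7](C=O)[CH2:2]1`, the azide `COC(=O)[N:5]=[N+:1]=[N-:6]` carries a methoxycarbonyl group on N5, and N6 is its terminal nitrogen. The alkene `[CH2:2]=[CH:7]C=O` has a methylene end at C2 and a formyl group on C7. In `COC(=O)[N:5]=[N+:1]=[N-:6].C=CC[CH:7]=[CH2:2]>>C=CC[C@@H:7]1[N:6]=[N:1][N:5](C(=O)OC)[CH2:2]1`, the same azide meets `C=CC[CH:7]=[CH2:2]`, with an allyl group on C7 in place of the formyl group. Two bonds form in each reaction: N5-C2 and N6-C7. A ring of five atoms closes. I fix the one change now: it sits directly on C7, an atom that gains a bond.

The forecaster reasoned that the allyl chain would play no electronic role. It reasoned that this alkene would keep a stiff, localized pi bond and would be forced into a mismatched orientation. The forecaster thought the formyl group would weaken the pi bond at C7 and would stay conjugated along the path. The forecaster judged that an electron-poor azide and an electron-poor alkene would be no ideal pairing. It expected the polarized alkene in its natural orientation to reach the transition state more cheaply all the same. The forecaster expected the formyl member to have the lower barrier, and it guessed a size for the gap.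

Now to the calculation: energies are given in electronic energy at ωB97M-V/def2-TZVP//B3LYP-D3(BJ)/def2-SVP in the gas phase, unless something else is named, and a barrier is counted from the separated molecules. The blind forecast that the formyl member would have the lower barrier holds: the barrier in electronic energy above the separated molecules at ωB97M-V/def2-TZVP//B3LYP-D3(BJ)/def2-SVP in the gas phase for the formyl member, 18.6 kcal/mol, is lower than that for the allyl member, 19.9 kcal/mol. On the size of the difference, the blind forecast of 4.0 kcal/mol for the gap by which the formyl member would lie below the other, both barriers taken in electronic energy above the separated molecules at ωB97M-V/def2-TZVP//B3LYP-D3(BJ)/def2-SVP in the gas phase, came out 2.7 kcal/mol too large. In the calculation, the barrier in electronic energy above the separated molecules at ωB97M-V/def2-TZVP//B3LYP-D3(BJ)/def2-SVP in the gas phase of the allyl member lies 1.3 kcal/mol above that of the formyl member.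

I look at each transition state next. Bond orders are Wiberg bond orders in the IAO basis and charges are IAO charges, at B3LYP-D3(BJ)/def2-SVP. How far have N5-C2 and N6-C7 come? The mean share of their change in bond order that the two forming bonds have made at the transition state of the formyl member, 34%, and that at the transition state of the allyl member, 33%, are about the same. The transition state is early in both members. How evenly do the two new bonds grow? The synchronicity at the transition state of the allyl member, 0.94, is larger than that at the transition state of the formyl member, 0.86. Where does each step end? The reaction energy in electronic energy between the separate, relaxed molecules of the two sides at ωB97M-V/def2-TZVP//B3LYP-D3(BJ)/def2-SVP in the gas phase for the allyl member, -33.0 kcal/mol, is lower than that for the formyl member, -27.6 kcal/mol.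

The charges come now, and I begin at C7, the atom that carries the change. Here the charge on C7 at the transition state of the formyl member, -0.23 e, is more negative than that at the transition state of the allyl member, -0.13 e. N6 bonds to C7, and the charge on N6 at the transition state of the formyl member, -0.10 e, is more positive than that at the transition state of the allyl member, -0.13 e. At the other new bond, the charge on N5 at the transition state of the allyl member, -0.22 e, is more negative than that at the transition state of the formyl member, -0.19 e. That leaves C2: the charge on C2 at the transition state of the formyl member, -0.18 e, is more positive than that at the transition state of the allyl member, -0.23 e. Does the charge on C2 go along with the barrier here?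

In this pair the lower barrier in electronic energy above the separated molecules at ωB97M-V/def2-TZVP//B3LYP-D3(BJ)/def2-SVP in the gas phase goes with the less negative charge on C2 at the transition state.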